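`C[C:9]#[N+:2][S-:3].C/[CH:4]=[N:7]/c1ccc(F)cc1`

One change between the two structures: the group on C9 is a methyl in one reaction and a hydrogen in the other. The rest of both reactions is drawn alike, including the fluorophenyl group on N7. The methyl reaction as drawn, with labels on the reacting atoms: `C[C:9]#[N+:2][S-:3].C/[CH:4]=[N:7]/c1ccc(F)cc1>>C[C:9]1=[N:2][S:3][C@H:4](C)[N:7]1c1ccc(F)cc1`. The hydrogen member puts `[CH:9]#[N+:2][S-:3]` in place of the methyl partner and keeps `C/[CH:4]=[N:7]/c1ccc(F)cc1`.

Reading the drawing: C9-N7 forms, S3-C4 forms, C9-N2 drops from a triple to a double bond, and N7-C4 drops to a single bond. The drawn product has a five-membered ring. C9 is an atom that gains a bond, and it sits at one end of the chain C9, N2, S3. The varied group therefore stands directly on a reacting atom.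

Open questions for later me: what does the swap do to the barrier? Does it reach only C9-N7, right beside the group, or also S3-C4 at the other end of that chain? Where does each reaction end up?

Barrier comes up now. The setting, unless another is named: electronic energy, ωB97M-V/def2-TZVP//B3LYP-D3(BJ)/def2-SVP, the gas phase, with a barrier measured from the separated molecules. In the calculation, from the hydrogen member to the methyl member the barrier in electronic energy above the separated molecules at ωB97M-V/def2-TZVP//B3LYP-D3(BJ)/def2-SVP in the gas phase goes down by 1.1 kcal/mol, from 2.7 kcal/mol to 1.6 kcal/mol.

Next, the two transition states, one bond at a time. By bond order is meant the Wiberg bond order in the IAO basis, at B3LYP-D3(BJ)/def2-SVP. The group stands on C9. The next bond to ask about is C9-N7. The optimised structures show C9-N7 at 2.02 Å and S3-C4 at 2.72 Å at the transition state of the methyl member and C9-N7 at 2.03 Å and S3-C4 at 2.88 Å at the transition state of the hydrogen member. The two members are about the same in the C9-N7 distance and the share of its change in bond order that C9-N7 has made, all at the transition state.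

Then S3-C4, at the other end of the chain from the group. How long is it in each member, and how far has it come? S3-C4 at the transition state of the hydrogen member, 2.88 Å, is longer than that bond at the transition state of the methyl member, 2.72 Å. The share of its change in bond order that S3-C4 has made at the transition state of the hydrogen member, 19%, is smaller than that at the transition state of the methyl member, 26%.

Inside the methyl member, how do the two new bonds stand against each other? C9-N7 and S3-C4 are about equally far along at the transition state of the methyl member. And the position of the saddle point on the path? The transition state is early in both members.

Where does each reaction end up? In the calculation, the reaction energy in electronic energy between the separate, relaxed molecules of the two sides at ωB97M-V/def2-TZVP//B3LYP-D3(BJ)/def2-SVP in the gas phase for the hydrogen member, -48.3 kcal/mol, is lower than that for the methyl member, -44.8 kcal/mol.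

One more pair of barriers: the barrier in electronic energy above the separated molecules at B3LYP-D3(BJ)/def2-SVP in the gas phase for the methyl member, -2.5 kcal/mol, is lower than that for the hydrogen member, -1.2 kcal/mol.

And the S3-C4 distance at the transition state?

In this pair the lower barrier in electronic energy above the separated molecules at ωB97M-V/def2-TZVP//B3LYP-D3(BJ)/def2-SVP in the gas phase goes with the shorter S3-C4 distance at the transition state.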